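Start with the groups that sit on the reacting atoms, and keep the drawing in front of you: `Fc1c(F)c(F)c(C2([S@H+:1][SiH2-:7])CC2)c(F)c1F>>Fc1c(F)c(F)c(C2([S:1][SiH3:7])CC2)c(F)c1F`. The step drawn here, read from left to right, is a shift of a hydrogen from sulfur to silicon in the Lewis adduct of a silylene with a single thiol molecule, the second half of the insertion into the S-H bond, computed in the gas phase.

What does S1 carry on the left? It has three bonds: one to a carbon of a three-membered carbon ring, one to Si7 and one to H1. The drawing also gives S1 a formal positive charge. And Si7? It bears two hydrogens besides its bond to S1, and the drawing gives it a formal negative charge. The two charges stand on neighbouring atoms, so the reactant is neutral overall.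

What lies one atom further out? The ring carbon attached to S1 also carries a pentafluorophenyl group, and the other two members of the three-membered ring are methylene groups. Count the fluorines on the six-membered ring and you find five, one on each carbon that is not attached to the three-membered ring.

Which drawn bonds change? There are two, and both involve H1: S1-H1 breaks and Si7-H1 forms.

What is new on the right? Si7 now bears three hydrogens, the former H1 among them, and S1 bears two groups, the ring carbon and Si7. Both formal charges are gone.

On geometries from B3LYP-D3(BJ)/def2-SVP throughout: electronic energies in the gas phase, with barriers from the reactant at its lowest located minimum. At B3LYP-D3(BJ)/def2-SVP this step's barrier is 15.4 kcal/mol, at B3LYP-D3(BJ)/def2-TZVP 16.7 kcal/mol: a move by +1.3 kcal/mol. The 141 steps of its class computed alike show +1.1 kcal/mol in the median for that change, eight of ten between +0.3 kcal/mol and +1.5 kcal/mol: this step lies inside that span. For a next step computed alike, put the B3LYP-D3(BJ)/def2-TZVP barrier at the B3LYP-D3(BJ)/def2-SVP barrier plus the class's median, allowance 0.8 kcal/mol: among the steps counted the allowance covered eight of ten or more. Left as it stands, this step's 15.4 kcal/mol at B3LYP-D3(BJ)/def2-SVP lies 1.3 kcal/mol from its barrier at B3LYP-D3(BJ)/def2-TZVP; counting the median in, the sum is 16.5 kcal/mol, the distance 0.2 kcal/mol: within the allowance. None of the 141 steps counted is this step.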